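`C[C:8](=[CH2:3])/[CH:6]=[CH:2]/COC/[CH:1]=[CH:9]/F`

I start with what is drawn. C8 carries a methyl group and stands next to the methylene end C3. C9 carries a fluorine. C2 and C1 each carry a methylene group, and those two methylene groups are joined through an oxygen. Here is the step: `C[C:8](=[CH2:3])/[CH:6]=[CH:2]/COC/[CH:1]=[CH:9]/F>>C[C:8]1=[CH:6][C@@H:2]2COC[C@@H:1]2[C@@H:9](F)[CH2:3]1`. The step drawn here, read from left to right, is an intramolecular Diels-Alder reaction. I can commit to the bonds now. C3-C9 forms. C2-C1 forms. C8-C6 rises to a double bond. C3-C8, C6-C2 and C9-C1 each drop to a single bond. The drawn product holds a six-membered ring and a five-membered ring with the oxygen in it.

Now what one would expect from these structures. The forecaster reasoned that the methyl group on C8 would help only slightly. It thought the fluorine on C9 would be a poor activator. The forecaster concluded that the partners would be essentially unactivated. It argued that the tether would moderate the barrier by holding the reacting ends near each other. The forecaster expected C2-C1 to change first because the short tether would force C2 and C1 into proximity. It expected C3-C9 to lag behind. It reasoned that lone-pair donation from the fluorine would delay bonding at C9. The forecaster pictured both bonds partly formed at a single saddle point with no intermediate. The forecaster judged that the transition state would be central because bond formation would be incomplete but substantially under way.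

I need a convention before any number. The setting, unless another is named: electronic energy, B3LYP-D3(BJ)/def2-SVP, the gas phase, with a barrier measured from the minimum at the reactant end of the path. Bond orders are Wiberg bond orders in the IAO basis. I take the path from its reactant end. Start with C3-C9 and C2-C1. The point at 2% of the stretch of the path in which the bonds change has an electronic energy at B3LYP-D3(BJ)/def2-SVP in the gas phase of 11.5 kcal/mol above the minimum at the reactant end of the path, with 2.65 Å for C3-C9 (bond order 0.06), 2.64 Å for C2-C1 (0.05).

Where does the transition state lie? The transition state comes at 43% of the stretch of the path in which the bonds change. The blind forecast that the transition state would be central does not hold: judged by how far the bond changes have come at the transition state, 34% on average (under 40% early, over 60% late), the transition state is early; the per cent of the stretch says where it lies on the way, which is another measure.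

How high is it? The calculation gives a 27.1 kcal/mol barrier in electronic energy above the minimum at the reactant end of the path at ωB97M-V/def2-TZVP//B3LYP-D3(BJ)/def2-SVP in the gas phase. The path itself has a 21.8 kcal/mol barrier in electronic energy above the minimum at the reactant end of the path at B3LYP-D3(BJ)/def2-SVP in the gas phase. The blind forecast of 24.0 kcal/mol for the barrier in electronic energy above the minimum at the reactant end of the path at B3LYP-D3(BJ)/def2-SVP in the gas phase turned out 2.2 kcal/mol too high.

Do C3-C9 and C2-C1 move as one, or one after the other? At the transition state, C3-C9 and C2-C1 are about equally far along. C3-C9 is half changed at 51% of the stretch of the path in which the bonds change. C2-C1 is half changed at 54% of that stretch. The blind forecast that C2-C1 would change before C3-C9 along the path stays open: the calculation does not settle it. The forecast that the path would run in one stage holds: along the path the bonds change in one stage.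

I look at C3-C9 and C2-C1 once more. The point at 96% of the stretch of the path in which the bonds change has an electronic energy at B3LYP-D3(BJ)/def2-SVP in the gas phase of 23.1 kcal/mol below the minimum at the reactant end of the path, with 1.63 Å for C3-C9 (bond order 0.95), 1.75 Å for C2-C1 (0.90). At 96% of that stretch the path is not yet at its end: the energy there lies 20.2 kcal/mol above the minimum at the product end of the path. The step shows a reaction energy that comes to -43.3 kcal/mol in electronic energy between the minima at the two ends of the path at B3LYP-D3(BJ)/def2-SVP in the gas phase.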